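How high is the barrier of this step, and how far does the number differ from one level of theory to another?

In `CC[CH:6]=[N+:1]=[N-:2].C[C:3]#[C:8]CC#N>>CC[C@H:6]1[N:1]=[N:2][C:8](CC#N)=[C:3]1C`, the bonds to make are C6-C3 and N2-C8. C6 is the diazo carbon that carries the ethyl group, and N2 is the terminal nitrogen. C3 is the alkyne carbon with the methyl group, and C8 is the alkyne carbon with the cyanomethyl group. No bond is drawn as breaking. C6-N1 drops to a single bond, and C3-C8 drops to a double bond. As drawn, from left to right, this step is a 1,3-dipolar cycloaddition of a diazo compound to an alkyne.

The saddle point and the minima on both sides were optimised at B3LYP-D3(BJ)/def2-SVP, and at that saddle point the reacting atoms form a ring of five atoms. Every other level below is a single point on those structures. How high is the barrier, what is the reaction energy, and how far do these numbers differ when the level changes? The setting, unless another is named: electronic energy, B3LYP-D3(BJ)/def2-SVP, the gas phase, with a barrier measured from the separated molecules.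

For the geometry's own level, the calculation finds an 11.2 kcal/mol barrier above the separated molecules, in electronic energy at B3LYP-D3(BJ)/def2-SVP in the gas phase. Between the two sides it finds a reaction energy that comes to -57.9 kcal/mol between the separate, relaxed molecules of the two sides, in electronic energy at B3LYP-D3(BJ)/def2-SVP in the gas phase.

Now stay with the basis set of the geometry and change the functional. The step then carries a 14.2 kcal/mol barrier above the separated molecules, in electronic energy at ωB97X-D/def2-SVP//B3LYP-D3(BJ)/def2-SVP in the gas phase. Its two sides are set apart by a reaction energy that comes to -64.1 kcal/mol between the separate, relaxed molecules of the two sides, in electronic energy at ωB97X-D/def2-SVP//B3LYP-D3(BJ)/def2-SVP in the gas phase. Set against B3LYP-D3(BJ)/def2-SVP, ωB97X-D/def2-SVP//B3LYP-D3(BJ)/def2-SVP raises the barrier, counted from the separated molecules, by 3.0 kcal/mol; both barriers are in electronic energy in the gas phase.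

Next, return to the functional of the geometry's own level and change the basis set instead. Here the computed step has a 13.3 kcal/mol barrier above the separated molecules, in electronic energy at B3LYP-D3(BJ)/def2-TZVP//B3LYP-D3(BJ)/def2-SVP in the gas phase. For the two sides there is a reaction energy that comes to -52.6 kcal/mol between the separate, relaxed molecules of the two sides, in electronic energy at B3LYP-D3(BJ)/def2-TZVP//B3LYP-D3(BJ)/def2-SVP in the gas phase. Set against B3LYP-D3(BJ)/def2-SVP, B3LYP-D3(BJ)/def2-TZVP//B3LYP-D3(BJ)/def2-SVP raises the barrier, counted from the separated molecules, by 2.1 kcal/mol; both barriers are in electronic energy in the gas phase.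

With that basis set in place, one more functional can be tried. The calculation now shows a 12.4 kcal/mol barrier above the separated molecules, in electronic energy at PBE0-D3(BJ)/def2-TZVP//B3LYP-D3(BJ)/def2-SVP in the gas phase. The two sides stand apart by a reaction energy that comes to -62.7 kcal/mol between the separate, relaxed molecules of the two sides, in electronic energy at PBE0-D3(BJ)/def2-TZVP//B3LYP-D3(BJ)/def2-SVP in the gas phase. Set against B3LYP-D3(BJ)/def2-SVP, PBE0-D3(BJ)/def2-TZVP//B3LYP-D3(BJ)/def2-SVP raises the barrier, counted from the separated molecules, by 1.2 kcal/mol; both barriers are in electronic energy in the gas phase.

One level remains, and it brings a basis set of its own. On this last single point the step has a 16.8 kcal/mol barrier above the separated molecules, in electronic energy at B3LYP/6-31G(d)//B3LYP-D3(BJ)/def2-SVP in the gas phase. Between its two sides the calculation finds a reaction energy that comes to -52.4 kcal/mol between the separate, relaxed molecules of the two sides, in electronic energy at B3LYP/6-31G(d)//B3LYP-D3(BJ)/def2-SVP in the gas phase. Set against B3LYP-D3(BJ)/def2-SVP, B3LYP/6-31G(d)//B3LYP-D3(BJ)/def2-SVP raises the barrier, counted from the separated molecules, by 5.6 kcal/mol; both barriers are in electronic energy in the gas phase.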